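The bonds to make and break in `C[S@:8]([CH2:6][C:1](c1ccc(C#N)cc1)=[CH2:4])=[O:9]>>C[S:8][O:9][CH2:4][C:1](c1ccc(C#N)cc1)=[CH2:6]` are C4-O9 and C6-S8: C4-O9 is new on the product side, and C6-S8 is gone. As drawn, from left to right, this step is a [2,3]-sigmatropic rearrangement of an allylic sulfoxide or selenoxide (the Mislow-Evans type). The reactant is an allylic sulfoxide. Its sulfur, S8, carries a methyl group, the oxygen O9 and the methylene carbon C6, and its configuration is drawn as defined. O9 is terminal, bonded to S8 alone. C6 is joined to C1, which carries a para-cyanophenyl group and a double bond to the methylene end C4. The product is a sulfenate ester, with a chain running from the methyl group through S8 and O9 to C4 and on to C1. S8 has two neighbours there, the methyl carbon and O9, and the drawing marks no configuration at it. O9 bridges S8 and C4. On the product side C4-C1 drops to a single bond, C1-C6 rises to a double bond, and S8-O9 drops to a single bond. C6 is the methylene end of the new alkene. At the transition state the reacting atoms S8, O9, C4, C1 and C6 form a ring of five. The comparison is of electronic energies in the gas phase; one set of geometries, optimised at B3LYP-D3(BJ)/def2-SVP, serves both levels; a reaction energy is the difference between the reactant and the product, each at its lowest located minimum. At B3LYP-D3(BJ)/def2-SVP this step's reaction energy is -10.1 kcal/mol; at B3LYP-D3(BJ)/def2-TZVP it is 3.0 kcal/mol: the reaction energy shifts by +13.1 kcal/mol; the two levels give the reaction energy opposite signs. Within the class, over 191 counted steps, shifts run from +6.4 kcal/mol to +13.1 kcal/mol in eight cases of ten, with a median of +11.6 kcal/mol; this step is among those counted and lies at the upper end of that span. Given a further step of the class, the estimate of the reaction energy at B3LYP-D3(BJ)/def2-TZVP is the value at B3LYP-D3(BJ)/def2-SVP plus 11.6 kcal/mol, with a margin of 5.2 kcal/mol, that span's farthest reach from its median; the margin tells how well the one level can stand in for the other in this class, not how accurate either is. Applied to this step, the rule turns -10.1 kcal/mol into 1.5 kcal/mol (plus 11.6 kcal/mol), against 3.0 kcal/mol at B3LYP-D3(BJ)/def2-TZVP, 1.5 kcal/mol away, inside the margin; taken over unchanged, the value at B3LYP-D3(BJ)/def2-SVP would lie 13.1 kcal/mol from the one at B3LYP-D3(BJ)/def2-TZVP.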